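Start with what the forecaster could see, and what it could not. It saw the drawn structures, the list of bonds that change, and the question asked. It saw no number at all. You are in the same position for the next few minutes, so look at the reactant, `N[C:4](N)([C:9](=O)O)[CH2:6][NH2:2]`. C4 is a quaternary carbon that carries two amino groups, the carboxyl carbon C9 and the methylene carbon C6. C6 in turn carries the amino nitrogen N2. The products are `N[C:4](N)=[CH2:6]` and `O=[C:9](O)[NH2:2]`.

What has to happen? C9-N2 forms. C4-C9 breaks. C6-N2 breaks. C4-C6 rises to a double bond. The reacting atoms C4, C9, N2 and C6 make up a ring of four atoms at the transition state.

Now the reasoning from the structures alone. The forecaster reasoned that a four-membered array of this kind would be costly, because the changing bonds would overlap poorly in so tight a ring. It thought that the carboxyl carbon would accept the nitrogen lone pair readily, and that the two oxygens would spread any negative charge on the leaving fragment. The forecaster argued that the two amino groups on C4 would steady positive character there, so the polarised arrangement should cost little extra. Against this, it expected the cleavage at the methylene carbon to be hard, since the amino group would be a poor leaving group. On the lengths, the forecaster judged that the bond from C4 to the carboxyl carbon would be the easier one to stretch, and that the bond from C6 to nitrogen would be stretched less. Making and breaking were expected to be about equally advanced, so the forecaster pictured the saddle point in the middle of the path.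

Which geometry does the optimised saddle point have? Take the bond at the quaternary carbon: it starts with C4-C9 measuring 1.56 Å at the reactant end of the path, and the calculation finds C4-C9 measuring 2.09 Å at the transition state. The forecast of 2.15 Å for C4-C9 was 0.06 Å too long, which counts as a hit. Then the bond at the methylene carbon, with C6-N2 measuring 1.44 Å at the reactant end of the path and then C6-N2 measuring 1.86 Å at the transition state. For this second distance, the forecast of 1.95 Å for C6-N2 was 0.09 Å too long, which counts as a hit. The new bond shows C9-N2 measuring 1.56 Å, against C9-N2 measuring 1.36 Å at the product end of the path.

How far have the bonds come? A word on definitions: the bond orders are of Wiberg's kind, in the IAO basis and the charges are IAO charges. In these terms C9-N2 has made 65% of its change in bond order at the transition state, and C4-C9 has made 63% of its change in bond order. Next to them, C6-N2 has made 49% of its change in bond order. As an overall figure, the three forming and breaking bonds have made 59% of their change in bond order on average. Where does that leave the saddle point on the path? The blind forecast that the transition state would be central holds: the saddle point is central.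

How high is the climb? You need the convention before the number: what follows is electronic energy at B3LYP-D3(BJ)/def2-SVP in the gas phase wherever nothing else is named, with each barrier counted from the minimum at the reactant end of the path. The products come out with a reaction energy in electronic energy between the minima at the two ends of the path at B3LYP-D3(BJ)/def2-SVP in the gas phase that comes to -18.0 kcal/mol. The computed path passes over a barrier of 65.1 kcal/mol in electronic energy above the minimum at the reactant end of the path at B3LYP-D3(BJ)/def2-SVP in the gas phase. On the height, the blind forecast of 48.0 kcal/mol for the barrier in electronic energy above the minimum at the reactant end of the path at B3LYP-D3(BJ)/def2-SVP in the gas phase was 17.1 kcal/mol too low.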